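The drawing `C[CH2:5]C[C:2](N)=[O:8]>>C[C@H:5]1C[C@@:2]1(N)[OH:8]` places an amino group and a doubly bonded oxygen, O8, on the carbonyl carbon C2, while C5, separated from C2 by one methylene group, carries a methyl group and the hydrogen H5. On the product side, C2 and C5 are joined directly, and with the methylene carbon they make up a three-membered ring. C2 still bears its amino group and now also bears a hydroxyl group, and C5 bears its methyl group and one hydrogen. Two bonds form, C5-C2 and O8-H5; C5-H5 breaks; and C2-O8 drops to a single bond. H5 thus passes from C5 to O8 in the same step. The methylene carbon and the amino group stand outside the list of changing bonds. At the saddle point the reacting atoms C5, C2, O8 and H5 form a ring of four atoms.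

The saddle point and the minima on both sides were optimised at B3LYP-D3(BJ)/def2-SVP. The energies at B3LYP/def2-SVP, M06-2X/def2-TZVP and ωB97M-V/def2-TZVP are single points on those geometries. For this one saddle point, what does a change of level do to the barrier? How high is the barrier at each level, and what reaction energy goes with it?

For the energies that answer these questions, the level is B3LYP-D3(BJ)/def2-SVP in the gas phase and the energies are given in electronic energy, unless something else is named; a barrier is counted from the minimum at the reactant end of the path. Take first the level that shares its basis set with the level of the geometries. In electronic energy in the gas phase, the change from B3LYP-D3(BJ)/def2-SVP to B3LYP/def2-SVP//B3LYP-D3(BJ)/def2-SVP moves the barrier, counted from the minimum at the reactant end of the path, by 0.5 kcal/mol, which counts as about the same. The next level differs in functional and in basis set alike. In electronic energy in the gas phase, the change from B3LYP-D3(BJ)/def2-SVP to M06-2X/def2-TZVP//B3LYP-D3(BJ)/def2-SVP raises the barrier, counted from the minimum at the reactant end of the path, by 1.4 kcal/mol.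

The barriers themselves remain to be stated, beginning at the level of the geometries and keeping the same sequence. The calculation places the saddle point at an 83.4 kcal/mol barrier in electronic energy above the minimum at the reactant end of the path at B3LYP-D3(BJ)/def2-SVP in the gas phase. Next comes an 83.9 kcal/mol barrier in electronic energy above the minimum at the reactant end of the path at B3LYP/def2-SVP//B3LYP-D3(BJ)/def2-SVP in the gas phase. The same structures then yield an 84.8 kcal/mol barrier in electronic energy above the minimum at the reactant end of the path at M06-2X/def2-TZVP//B3LYP-D3(BJ)/def2-SVP in the gas phase. The series closes with an 84.4 kcal/mol barrier in electronic energy above the minimum at the reactant end of the path at ωB97M-V/def2-TZVP//B3LYP-D3(BJ)/def2-SVP in the gas phase.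

Now the reaction energies, which set the product with its three-membered ring against the open-chain amide, in the same sequence of levels. The calculation arrives at a 39.3 kcal/mol reaction energy in electronic energy between the minima at the two ends of the path at B3LYP-D3(BJ)/def2-SVP in the gas phase. Next comes a 39.8 kcal/mol reaction energy in electronic energy between the minima at the two ends of the path at B3LYP/def2-SVP//B3LYP-D3(BJ)/def2-SVP in the gas phase. The same structures then yield a 33.4 kcal/mol reaction energy in electronic energy between the minima at the two ends of the path at M06-2X/def2-TZVP//B3LYP-D3(BJ)/def2-SVP in the gas phase. The series closes with a 35.9 kcal/mol reaction energy in electronic energy between the minima at the two ends of the path at ωB97M-V/def2-TZVP//B3LYP-D3(BJ)/def2-SVP in the gas phase.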